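How much can one group change a reaction when it sits on none of the reacting atoms? Start with the reaction as drawn for the (methoxycarbonyl)methyl member, `COC(=O)[N:7]=[N+:1]=[N-:5].COC(=O)CN1C(=O)[CH:2]=[CH:3]C1=O>>COC(=O)CN1C(=O)[C@@H:2]2[N:7](C(=O)OC)[N:1]=[N:5][C@@H:3]2C1=O`, and for the isopropyl member, `COC(=O)[N:7]=[N+:1]=[N-:5].CC(C)N1C(=O)[CH:2]=[CH:3]C1=O>>COC(=O)[N:7]1[N:1]=[N:5][C@@H:3]2C(=O)N(C(C)C)C(=O)[C@H:2]12`. The azide partner is identical in both, with its ester group on N7. N7 and N5 are the two ends of the azide chain, with N1 between them, and C2 and C3 are the two carbons of the ring double bond. N7-C2 and N5-C3 form, C2-C3 drops to a single bond, and N7-N1 drops to a single bond. The product carries a new ring of five atoms.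

The one difference is the group on the ring nitrogen. That nitrogen forms no new bond and breaks none. A carbonyl carbon stands between it and C2, and another between it and C3. The change is neither on a reacting atom nor next to one.

What has to be known? Does a change at that distance reach the barrier at all? If it does, does it reach both new bonds or one of them? And does it reach the end of the step?

A barrier needs its terms stated: unless something else is named, barriers are counted from the separated molecules and given in electronic energy, in the gas phase, at ωB97M-V/def2-TZVP//B3LYP-D3(BJ)/def2-SVP. In the calculation, from the isopropyl member to the (methoxycarbonyl)methyl member the barrier in electronic energy above the separated molecules at ωB97M-V/def2-TZVP//B3LYP-D3(BJ)/def2-SVP in the gas phase goes down by 1.6 kcal/mol, from 18.1 kcal/mol to 16.5 kcal/mol.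

One number leaves the place of the effect open. The saddle point of each member comes next, where the reacting atoms form a ring of five atoms. For any talk of how far a bond has come, the charges are IAO charges and the bond orders are of Wiberg's kind, in the IAO basis, at B3LYP-D3(BJ)/def2-SVP.

Are the two new bonds equally long in the isopropyl member? N7-C2 at the transition state of the isopropyl member, 2.06 Å, is shorter than N5-C3, 2.13 Å. And with the (methoxycarbonyl)methyl group on the ring nitrogen? N7-C2 at the transition state of the (methoxycarbonyl)methyl member, 2.06 Å, is shorter than N5-C3, 2.16 Å.

A distance alone leaves open how far a bond has come, and the two new bonds join different atoms. Each member needs its own answer. At the transition state of the isopropyl member, N7-C2 and N5-C3 are about equally far along. At the transition state of the (methoxycarbonyl)methyl member, N7-C2 and N5-C3 are about equally far along.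

How far along the path does the saddle point stand? The transition state is early in both members.

Next, N7-C2 across the pair, and the charges on N7, N5, C2 and C3. The two members are about the same in the N7-C2 distance, the charge on N7, the charge on N5, the charge on C2 and the charge on C3, all at the transition state.

Where does the step end, once both bonds have closed? The reaction energy in electronic energy between the separate, relaxed molecules of the two sides at ωB97M-V/def2-TZVP//B3LYP-D3(BJ)/def2-SVP in the gas phase for the isopropyl member, -27.7 kcal/mol, is lower than that for the (methoxycarbonyl)methyl member, -26.0 kcal/mol.

One check remains: how far does the difference in barrier hang on the level of the energies? The barrier in electronic energy above the separated molecules at B3LYP-D3(BJ)/def2-SVP in the gas phase for the isopropyl member, 10.8 kcal/mol, is higher than that for the (methoxycarbonyl)methyl member, 7.4 kcal/mol.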